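As drawn in `N[c:3]1[cH:6][c:4](O)[nH][c:9]1O>>N[C:3]1=[CH:6][C:4]2(O)N[C:9]12O`, a hydroxy group sits on C4 and another on C9, the two carbons bonded to the ring nitrogen, while an amino group sits on C3, next to C9, and C6, between C3 and C4, bears a single hydrogen. By its class are meant the steps of two public data sets, computed anew, that share its pattern of bonds formed, broken and changed in order between the same elements. The reactant is a pyrrole: a five-membered ring of four carbons and one nitrogen, and that nitrogen carries a hydrogen. Going round the ring from the nitrogen, the atoms run C9, C3, C6, C4 and back to the nitrogen. Written with localised double bonds, the ring has one double bond between C9 and C3, another between C4 and C6, and a single bond between C3 and C6. C9 and C4 are not bonded to each other in the reactant: the nitrogen stands between them on one side of the ring, C3 and C6 on the other. All four ring carbons take part in the step, and each substituent stays on the carbon that bears it. One molecule goes to an isomer of itself, and no hydrogen changes its place. C9-C4 is the new bond. C9-C3 drops to a single bond, C4-C6 drops to a single bond, and C3-C6 rises to a double bond. One bond forms and none breaks. The bonds from the nitrogen to C4 and C9 stand on both sides of the arrow. The product is bicyclic: C9-C4 is the shared edge of a three-membered ring, closed by the nitrogen, and a four-membered ring, closed by C3 and C6. C9 and C4 each keep a hydroxy group and now bear no double bond, while the one double bond left joins the amino-bearing C3 to C6.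

Barriers from the minimum at the reactant end of the path, in electronic energy, in the gas phase, on geometries optimised at B3LYP-D3(BJ)/def2-SVP. This step's barrier is 83.5 kcal/mol at M06-2X/def2-TZVP and 82.5 kcal/mol at ωB97M-V/def2-TZVP: it moves by -1.0 kcal/mol. For that change the class's median is -1.2 kcal/mol over 60 steps computed alike; eight of ten lie between -1.9 kcal/mol and -0.7 kcal/mol; this step lies inside that span. The barrier at M06-2X/def2-TZVP with the class's median added came within 0.7 kcal/mol of the barrier at ωB97M-V/def2-TZVP in eight of ten or more of these steps: allow for as much on a next step of the class. For this step too the sum came within the allowance: 82.3 kcal/mol, 0.2 kcal/mol from its barrier at ωB97M-V/def2-TZVP; taken as it is, the barrier at M06-2X/def2-TZVP misses that at ωB97M-V/def2-TZVP by 1.0 kcal/mol; this step is one of the 60 steps counted.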